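The ring in which the bonds change has six atoms at the saddle point, and the reaction as drawn says which six: `Cl[C:5]([CH:6]=[CH2:3])=[CH2:1].Brc1ccc(C[CH:2]=[O:8])cc1>>Cl[C:5]1=[CH:6][CH2:3][O:8][C@H:2](Cc2ccc(Br)cc2)[CH2:1]1`. What has to be known before any number? First, what each atom is. In the chlorinated molecule, C1 and C3 are the two methylene ends, C5 carries the chlorine and C6 carries one hydrogen. In the other molecule, C2 and O8 are the carbon and the oxygen of the aldehyde group, and C2 also carries the bromobenzyl group. Each methylene end meets one end of the carbon-oxygen double bond: C1 meets C2, and C3 meets O8. Walking round the ring from the chlorine-bearing carbon gives C5, C1, C2, O8, C3, C6 and back to C5.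

Second, what changes. C1-C2 forms and C3-O8 forms. C2-O8 drops to a single bond. C1-C5 drops to a single bond, C6-C3 drops to a single bond, and C5-C6 rises to a double bond. The step drawn here, read from left to right, is a hetero-Diels-Alder reaction of a diene with a heterodienophile. The transition state of this step is endo.

The saddle point and the minima on both sides were optimised at B3LYP-D3(BJ)/def2-SVP in the gas phase, and every other level here is a single point on those structures. Three questions stay open. How high is the barrier at the level of the structures? How far does that number differ at other levels? And what becomes of the reaction energy?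

Unless the sentence names something else, read every energy as electronic energy at B3LYP-D3(BJ)/def2-SVP in the gas phase and every barrier as measured from the separated molecules. The step has to pass a 16.9 kcal/mol barrier at B3LYP-D3(BJ)/def2-SVP in the gas phase, in electronic energy, above the separated molecules. It ends with a reaction energy of -29.6 kcal/mol at B3LYP-D3(BJ)/def2-SVP in the gas phase, in electronic energy, between the separate, relaxed molecules of the two sides.

What part of that barrier belongs to the dispersion term? At B3LYP-D3(BJ)/def2-SVP, in electronic energy, the D3(BJ) dispersion term lowers the barrier, counted from the separated molecules, by 11.7 kcal/mol. With the term removed, the same structures carry a 28.6 kcal/mol barrier at B3LYP/def2-SVP//B3LYP-D3(BJ)/def2-SVP in the gas phase, in electronic energy, above the separated molecules. The step there ends with a reaction energy of -23.6 kcal/mol at B3LYP/def2-SVP//B3LYP-D3(BJ)/def2-SVP in the gas phase, in electronic energy, between the separate, relaxed molecules of the two sides.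

What does M06-2X/6-31G(d) say of these structures? The calculation gives a 20.2 kcal/mol barrier at M06-2X/6-31G(d)//B3LYP-D3(BJ)/def2-SVP in the gas phase, in electronic energy, above the separated molecules. Beside it stands a reaction energy of -36.3 kcal/mol at M06-2X/6-31G(d)//B3LYP-D3(BJ)/def2-SVP in the gas phase, in electronic energy, between the separate, relaxed molecules of the two sides. From B3LYP-D3(BJ)/def2-SVP to M06-2X/6-31G(d)//B3LYP-D3(BJ)/def2-SVP the barrier, counted from the separated molecules, rises by 3.3 kcal/mol; both barriers are in electronic energy in the gas phase.

Does the basis set matter for this saddle point? The next level to ask is M06-2X/def2-TZVP. Here the step meets a 24.3 kcal/mol barrier at M06-2X/def2-TZVP//B3LYP-D3(BJ)/def2-SVP in the gas phase, in electronic energy, above the separated molecules. It ends with a reaction energy of -30.6 kcal/mol at M06-2X/def2-TZVP//B3LYP-D3(BJ)/def2-SVP in the gas phase, in electronic energy, between the separate, relaxed molecules of the two sides. From B3LYP-D3(BJ)/def2-SVP to M06-2X/def2-TZVP//B3LYP-D3(BJ)/def2-SVP the barrier, counted from the separated molecules, rises by 7.4 kcal/mol; both barriers are in electronic energy in the gas phase.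

A last level remains. Its answer to the first question is a 24.0 kcal/mol barrier at ωB97M-V/def2-TZVP//B3LYP-D3(BJ)/def2-SVP in the gas phase, in electronic energy, above the separated molecules. Its answer to the third is a reaction energy of -30.3 kcal/mol at ωB97M-V/def2-TZVP//B3LYP-D3(BJ)/def2-SVP in the gas phase, in electronic energy, between the separate, relaxed molecules of the two sides. From B3LYP-D3(BJ)/def2-SVP to ωB97M-V/def2-TZVP//B3LYP-D3(BJ)/def2-SVP the barrier, counted from the separated molecules, rises by 7.1 kcal/mol; both barriers are in electronic energy in the gas phase.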